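Let us start with what is drawn. One partner is `O=[C:4]=[CH2:3]`: C4 sits in the middle of a cumulated system, doubly bonded to an oxygen on one side and to the methylene carbon C3 on the other. The second partner is `CCO[CH:2]=[CH2:9]`: C2 bears the ethoxy group and C9 is the bare methylene end. In `CCO[C@@H:2]1[C:4](=O)[CH2:3][CH2:9]1` we find a four-membered ring with a carbonyl group. C4-C2 forms and C3-C9 forms, while C3-C4 drops to a single bond and C2-C9 drops to a single bond. The ethoxy-bearing carbon thus ends up next to the carbonyl carbon.

What would one expect from that alone? The forecaster reasoned that C4 should be the electrophilic site and that C9 should carry the excess density of the vinyl ether. It reasoned that this closure would therefore be the electronically disfavoured orientation, so the transition state should draw less help from charge transfer. The forecaster pictured a perpendicular approach that would still keep the barrier moderate. For the reaction energy, the forecaster argued that trading two pi bonds for two sigma bonds should release much energy, and that the small ring would take back only part of it.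

Now we need a convention: barriers are counted from the separated molecules; unless something else is named they are given in electronic energy, in the gas phase, at ωB97M-V/def2-TZVP//B3LYP-D3(BJ)/def2-SVP. For this saddle point we write on the board a barrier of 37.8 kcal/mol in electronic energy above the separated molecules at ωB97M-V/def2-TZVP//B3LYP-D3(BJ)/def2-SVP in the gas phase. On the height of the barrier, the blind forecast of 22.0 kcal/mol for the barrier in electronic energy above the separated molecules at ωB97M-V/def2-TZVP//B3LYP-D3(BJ)/def2-SVP in the gas phase was 15.8 kcal/mol too low. The other side of the ledger is a reaction energy of -21.1 kcal/mol in electronic energy between the separate, relaxed molecules of the two sides at ωB97M-V/def2-TZVP//B3LYP-D3(BJ)/def2-SVP in the gas phase. The blind forecast of -40.0 kcal/mol for the reaction energy in electronic energy between the separate, relaxed molecules of the two sides at ωB97M-V/def2-TZVP//B3LYP-D3(BJ)/def2-SVP in the gas phase was 18.9 kcal/mol too low.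

The same saddle point can be quoted in other kinds of energy, so we walk through them. With vibrations at rest included we have a barrier of 40.1 kcal/mol in electronic energy with zero-point energy above the separated molecules at ωB97M-V/def2-TZVP//B3LYP-D3(BJ)/def2-SVP in the gas phase. Next comes a barrier of 38.9 kcal/mol in enthalpy above the separated molecules at ωB97M-V/def2-TZVP//B3LYP-D3(BJ)/def2-SVP in the gas phase. Then going from electronic energy to free energy (harmonic, 1 atm) at B3LYP-D3(BJ)/def2-SVP in the gas phase raises the barrier, counted from the separated molecules, by 14.2 kcal/mol, and the resulting figure is a barrier of 52.0 kcal/mol in free energy (harmonic, 1 atm) above the separated molecules at ωB97M-V/def2-TZVP//B3LYP-D3(BJ)/def2-SVP in the gas phase.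

The treatment of low modes after Grimme places each vibration's entropy between that of a harmonic oscillator and that of a free rotor, closer to the rotor the softer the vibration, while zero-point energy and enthalpy stay harmonic. Applied to our system it yields a barrier of 52.2 kcal/mol in free energy (low modes after Grimme, 1 atm) above the separated molecules at ωB97M-V/def2-TZVP//B3LYP-D3(BJ)/def2-SVP in the gas phase.

Then the level of theory, geometries untouched: on the geometries optimised at B3LYP-D3(BJ)/def2-SVP, the saddle point's and those of the minima on both sides, the barrier in electronic energy above the separated molecules in the gas phase comes to 32.4 kcal/mol at B3LYP-D3(BJ)/def2-SVP, 35.9 kcal/mol at B3LYP-D3(BJ)/def2-TZVP, 33.7 kcal/mol at M06-2X/6-31G(d), 38.0 kcal/mol at M06-2X/def2-TZVP and 37.8 kcal/mol at ωB97M-V/def2-TZVP. Against the geometry's own level, in electronic energy in the gas phase, the change from B3LYP-D3(BJ)/def2-SVP to B3LYP-D3(BJ)/def2-TZVP//B3LYP-D3(BJ)/def2-SVP raises the barrier, counted from the separated molecules, by 3.5 kcal/mol. Likewise, in electronic energy in the gas phase, the change from B3LYP-D3(BJ)/def2-SVP to M06-2X/def2-TZVP//B3LYP-D3(BJ)/def2-SVP raises the barrier, counted from the separated molecules, by 5.6 kcal/mol.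

Finally we go back to the standard state, and the last entry on the board is a barrier of 50.3 kcal/mol in free energy (low modes after Grimme, 1 M) above the separated molecules at ωB97M-V/def2-TZVP//B3LYP-D3(BJ)/def2-SVP in the gas phase.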